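Let us start with what the two paths share, and that is everything on the left of the board: `CC[B:7](CC)[C@@H:1]1[CH:6]=[CH:3][CH:8]=[C:2]1C#N`. We have a five-membered carbon ring that carries a diethylboryl group and a cyano group. The boron B7 sits on C1, a ring carbon that also holds a hydrogen, and the cyano group sits on C2. The ring double bonds are drawn at C2-C8 and at C3-C6. C1 has two ring neighbours, C2 and C6, and those are the two places the boron can go. Both paths break the same bond, B7-C1, in a single shift to an adjacent carbon.

Here is the fork. The shift onto the substituted carbon runs `CC[B:7](CC)[C@@H:1]1[CH:6]=[CH:3][CH:8]=[C:2]1C#N>>CC[B:7](CC)[C:2]1(C#N)[CH:1]=[CH:6][CH:3]=[CH:8]1`. B7-C2 forms, and the boron comes to rest on the carbon that bears the cyano group. On this path C1-C6 and C8-C3 rise to a double bond, and C2-C8 and C3-C6 drop to a single bond.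

The shift away from the group runs `CC[B:7](CC)[C@H:1]1[CH:6]=[CH:3][CH:8]=[C:2]1C#N>>CC[B:7](CC)[C@@H:6]1[CH:1]=[C:2](C#N)[CH:8]=[CH:3]1`. This drawing starts from the mirror image of the reactant shown above, but either enantiomer can take either path. Here B7-C6 forms, on the ring neighbour that carries only a hydrogen. On this path C1-C2 and C3-C8 rise to a double bond, and C6-C3 and C8-C2 drop to a single bond.

That leaves us with three questions on the board. Where does the boron stand at each transition state? How far have the bonds come there? How high is each barrier?

We begin with the substituted carbon. Measuring the two contacts of the boron, we find that B7-C2 at the transition state of the shift onto the substituted carbon path, 1.77 Å, is shorter than B7-C1, 1.88 Å. For the question of progress we need a scale, and the bond orders are of Wiberg's kind, in the IAO basis, at B3LYP-D3(BJ)/def2-SVP. On that scale, on average the two forming and breaking bonds stand at 63% of their change in bond order at the transition state of the shift onto the substituted carbon path.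

Now we walk along the other path in the same way. Its saddle point has B7-C6 at the transition state of the shift away from the group path, 1.80 Å, and B7-C1, 1.83 Å, are about the same. Turning to the bond orders here, on average the two forming and breaking bonds stand at 53% of their change in bond order at the transition state of the shift away from the group path.

Next we want the energies, and the level is ωB97M-V/def2-TZVP//B3LYP-D3(BJ)/def2-SVP in the gas phase, the energies are given in electronic energy and a barrier is counted from the reactant at its lowest located minimum, unless something else is named. Each path has its barrier, and in the calculation the barrier in electronic energy above the reactant at its lowest located minimum at ωB97M-V/def2-TZVP//B3LYP-D3(BJ)/def2-SVP in the gas phase on the shift onto the substituted carbon path, 7.1 kcal/mol, and that on the shift away from the group path, 6.1 kcal/mol, are about the same. Written as a gap, the barrier in electronic energy above the reactant at its lowest located minimum at ωB97M-V/def2-TZVP//B3LYP-D3(BJ)/def2-SVP in the gas phase of the shift away from the group path and that of the shift onto the substituted carbon path lie 1.0 kcal/mol apart, which counts as about the same. For the verdict, the shift away from the group path and the shift onto the substituted carbon path lie too close to name a winner.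

What sets the two transition states apart? We look at the bond that both paths break, and there B7-C1 at the transition state of the shift onto the substituted carbon path, 1.88 Å, is longer than that bond at the transition state of the shift away from the group path, 1.83 Å. Then we compare the progress of the bonds side by side: the mean share of their change in bond order that the two forming and breaking bonds have made at the transition state of the shift onto the substituted carbon path, 63%, is larger than that at the transition state of the shift away from the group path, 53%. Where does each saddle point stand along its own path? In the calculation the transition state of the shift onto the substituted carbon path is late, and the transition state of the shift away from the group path is central. Do the forming and the breaking bond keep pace with each other? On that question, the synchronicity at the transition state of the shift onto the substituted carbon path, 0.94, and that at the transition state of the shift away from the group path, 0.96, are about the same.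

Now we move to the right of the board, to the two products. Between the two ring isomers, the reaction energy in electronic energy between the reactant and the product, each at its lowest located minimum at ωB97M-V/def2-TZVP//B3LYP-D3(BJ)/def2-SVP in the gas phase on the shift onto the substituted carbon path, 4.4 kcal/mol, is higher than that on the shift away from the group path, 1.7 kcal/mol. The board also carries a second pair of barriers: the barrier in electronic energy above the reactant at its lowest located minimum at B3LYP-D3(BJ)/def2-SVP in the gas phase on the shift onto the substituted carbon path, 9.1 kcal/mol, is higher than that on the shift away from the group path, 6.9 kcal/mol.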